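Read as drawn, `s1c(ccc1S(Nc1cc(ccc1Cl)N1C[C@H](C)N[C@@H]([CH2:8]1)C)(=O)=O)-c1ncccc1.c12ccccc2C(N([O:3])C1=O)=O>>c1cnc(-c2ccc(s2)S(=O)(Nc2c(Cl)ccc(c2)N2C[C@H](C)N[C@@H]([CH:8]2)C)=O)cc1.[OH:3]N1C(c2ccccc2C1=O)=O` places a ring methylene of the substrate, C8, beside a nitrogen that carries an aryl group and beside a ring carbon that bears a methyl group. C8 bears two hydrogens, one of them H8. The substrate's ring is a six-membered piperazine: the other ring neighbour of the aryl-bearing nitrogen is a second methylene, and the remaining ring nitrogen bears a hydrogen. The aryl group holds a chlorine and a sulfonamide, and the sulfonamide links it to a thiophene bearing a pyridine ring. On the other partner, O3 is bonded to the nitrogen of the phthalimide oxyl, and this nitrogen carries two carbonyl groups.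

The reaction is a hydrogen atom transfer to the phthalimide N-oxyl radical. The C8-H8 bond breaks and the H8-O3 bond forms in the same step. In the product, C8 carries one hydrogen and an unpaired electron, and O3 carries the former H8.

How long are C8-H8 and H8-O3 in the transition state? The calculation gives a C8-H8 separation of 1.09 Å at the reactant end of the path and an H8-O3 distance of 0.98 Å at the product end of the path. The same two bonds appear as H8-O3 at 1.25 Å and C8-H8 at 1.34 Å in the transition state.

How high, then, is the barrier, and where does the step stand in energy? Barriers count from the two partners' complex, as gas-phase free energy (low modes after Grimme, 298 K, 1 atm). The neural network potential OrbMol v2 gave both geometries and energies. The potential imitates ωB97M-V with def2-TZVPD. A small network taught on like steps at the potential's target DFT level adjusted the electronic energies and left the geometries unchanged. For this step the computation gives an activation barrier of 19.4 kcal/mol. Beside it stands an energy change of 15.6 kcal/mol from start to end of the path, with the products together as one complex. One conformer and arrangement of the partners was followed, and a lower one is not ruled out. Thermal terms stem from the uncorrected potential.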